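The structures come first: `O[CH3:4].C/[N:9]=[CH:5]/O>>C[NH:9][CH:5](O)[CH2:4]O`. The forecaster thought of a group transfer of the ene type. The forecaster pictured C4 attacking C5 and H4 migrating to N9.

Which atoms belong to which molecule? Partner A is `[CH3:4]O`, which bears C4 and H4, and partner B is `C/[N:9]=[CH:5]/O`, which bears C5 and N9. Partner A has a single carbon, C4, and that carbon bears a hydroxyl group. Partner B has a methyl group on N9 and a hydroxyl group on C5, and C5 and N9 are joined by a double bond as drawn. In the drawn product, C4-C5 forms, H4-N9 forms and C4-H4 breaks, while C5-N9 drops to a single bond. Two bonds form and one breaks, and the methyl group and both hydroxyl groups stay where they are.

How hard should this exchange be? The forecaster judged that partner A would be no allylic donor. The forecaster reasoned that the hydroxyl group would weaken the hydrogens on C4 only slightly, so breaking C4-H4 should be expensive.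

What of partner B? The forecaster argued that the hydroxyl group on C5 would push electron density into the carbon-nitrogen double bond. That push was expected to make C5 a poorer acceptor for the incoming carbon. The forecaster thought the methyl group on N9 would give the nitrogen only mild help in taking up the proton.

What of the path itself? The forecaster assumed a four-centred arrangement of C4, H4, N9 and C5. The hydrogen would then have to move along a bent route. The forecaster concluded that each of these features would add to the barrier, and the forecaster guessed a figure for it on those grounds alone.

Where should the transition state stand along the path? The forecaster reasoned that the exchange would be mildly favourable. A carbon-carbon bond plus a nitrogen-hydrogen bond should outweigh a carbon-hydrogen bond plus a carbon-nitrogen pi bond, but the gain should be small. The forecaster inferred that the transition state would be central. The forecaster pictured the new carbon-carbon contact still open and the hydrogen shared between its two carbon and nitrogen neighbours. The forecaster guessed a distance for C4-C5 and another for H4-N9.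

Now the calculation, and how high the climb is. What follows is electronic energy at ωB97M-V/def2-TZVP on geometries from B3LYP-D3(BJ)/def2-SVP in the gas phase wherever nothing else is named, with each barrier counted from the complex of the two partners. Along the reaction coordinate, the path runs in one stage. One figure for the climb is a barrier in electronic energy above the separated molecules at B3LYP-D3(BJ)/def2-SVP in the gas phase that comes to 84.2 kcal/mol. The main figure is a barrier in electronic energy above the complex of the two partners at ωB97M-V/def2-TZVP//B3LYP-D3(BJ)/def2-SVP in the gas phase that comes to 90.6 kcal/mol. The blind forecast of 50.0 kcal/mol for the barrier in electronic energy above the complex of the two partners at ωB97M-V/def2-TZVP//B3LYP-D3(BJ)/def2-SVP in the gas phase was 40.6 kcal/mol too low.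

What does the whole step deliver? The calculation reports a reaction energy in electronic energy between the minima at the two ends of the path at ωB97M-V/def2-TZVP//B3LYP-D3(BJ)/def2-SVP in the gas phase that comes to -8.1 kcal/mol.

What does reaching the saddle point cost each molecule? The electronic distortion energy of partner A at B3LYP-D3(BJ)/def2-SVP in the gas phase, 43.0 kcal/mol, is larger than that of partner B, 15.9 kcal/mol. The other quantity at this point is an electronic interaction energy of 25.2 kcal/mol between the two distorted partners at the transition state at B3LYP-D3(BJ)/def2-SVP in the gas phase.

How far apart are the reacting atoms at the saddle point? For the new carbon-carbon contact, the optimised path has a C4-C5 distance of 1.53 Å at the product end of the path and a C4-C5 distance of 2.15 Å at the transition state. The forecast of 2.20 Å for C4-C5 was 0.05 Å too long, which counts as a hit.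

The hydrogen comes next. Its new partner on nitrogen shows an H4-N9 distance of 1.02 Å at the product end of the path and an H4-N9 distance of 1.32 Å at the transition state. For this migrating hydrogen, the forecast of 1.35 Å for H4-N9 was 0.03 Å too long, which counts as a hit. The bond it leaves runs from a C4-H4 distance of 1.10 Å at the reactant end of the path to a C4-H4 distance of 1.53 Å at the transition state.

How far has each bond come? The bond orders are of Wiberg's kind, in the IAO basis and the charges are IAO charges, at B3LYP-D3(BJ)/def2-SVP. The saddle point carries a C4-C5 bond order of 0.32 at the transition state, an H4-N9 bond order of 0.35 and a C4-H4 bond order of 0.24. The carbon-nitrogen link between C5 and N9 stands at a C5-N9 bond order of 1.17. C4-C5 has covered 33% of the way to its product bond order, and H4-N9 has covered 38% of the way to its product bond order. C4-H4 has covered 75% of the way to its product bond order. The three forming and breaking bonds have made 48% of their change in bond order on average. For the position along the path, the blind forecast that the transition state would be central holds: the transition state is central.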